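When people quote "the barrier" of this step, which number do they mean?

Let us begin with the drawing: `COc1ccc([N+:8]([BH3-:1])=[CH2:3])cc1>>COc1ccc([N:8]([BH2:1])[CH3:3])cc1`. On the left, N8 carries a formal positive charge and three groups: the boron B1 with its three hydrogens and a formal negative charge, the methylene end C3 joined by a double bond, and a benzene ring with a methoxy group para to the nitrogen. On the right there are no formal charges, the former H1 is bonded to C3, and B1 keeps two hydrogens. The H1-C3 bond forms, B1-H1 breaks, and C3-N8 drops to a single bond.

As drawn, from left to right, this step is a hydride shift from boron to carbon in the Lewis adduct of a borane and an imine. The step starts from the Lewis adduct of the borane and the imine, and the B-N bond stays; this calculation treats that adduct alone, in the gas phase.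

Before any calculation, the forecaster reasoned that the separated charges of the left side would vanish in the product. It also expected a nitrogen-boron pi interaction to replace the pi bond lost from C3-N8. The forecaster concluded that these gains would carry the step firmly downhill. The bent path of the hydride should be costly, and the methoxyphenyl ring should slow the transfer somewhat by tempering the pull of C3. The forecaster judged that the closeness of H1 to C3 would offset part of that cost.

Now we need a convention. Energies are given in electronic energy at ωB97M-V/def2-TZVP//B3LYP-D3(BJ)/def2-SVP in the gas phase, unless something else is named, and a barrier is counted from the reactant at its lowest located minimum.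

On that footing the calculation gives a barrier of 27.5 kcal/mol in electronic energy above the reactant at its lowest located minimum at ωB97M-V/def2-TZVP//B3LYP-D3(BJ)/def2-SVP in the gas phase. As for the height of this climb, the blind forecast of 24.0 kcal/mol for the barrier in electronic energy above the reactant at its lowest located minimum at ωB97M-V/def2-TZVP//B3LYP-D3(BJ)/def2-SVP in the gas phase was 3.5 kcal/mol too low.

Next, keep the saddle point and change the kind of energy, starting from that bare electronic value. With zero-point energy included, we arrive at a barrier of 25.9 kcal/mol in electronic energy with zero-point energy above the reactant at its lowest located minimum at ωB97M-V/def2-TZVP//B3LYP-D3(BJ)/def2-SVP in the gas phase. Seen as a shift, going from electronic energy to electronic energy with zero-point energy at B3LYP-D3(BJ)/def2-SVP in the gas phase lowers the barrier, counted from the reactant at its lowest located minimum, by 1.6 kcal/mol. Enthalpy gives a barrier of 25.8 kcal/mol in enthalpy above the reactant at its lowest located minimum at ωB97M-V/def2-TZVP//B3LYP-D3(BJ)/def2-SVP in the gas phase. Free energy comes next, with a barrier of 25.9 kcal/mol in free energy (harmonic, 1 atm) above the reactant at its lowest located minimum at ωB97M-V/def2-TZVP//B3LYP-D3(BJ)/def2-SVP in the gas phase. The other standard state gives a barrier of 25.9 kcal/mol in free energy (harmonic, 1 M) above the reactant at its lowest located minimum at ωB97M-V/def2-TZVP//B3LYP-D3(BJ)/def2-SVP in the gas phase.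

The treatment of low modes after Grimme gives each vibration an entropy between that of a harmonic oscillator and that of a free rotor, closer to the rotor the softer the vibration, while zero-point energy and enthalpy stay harmonic. Applied here, it gives a barrier of 25.9 kcal/mol in free energy (low modes after Grimme, 1 atm) above the reactant at its lowest located minimum at ωB97M-V/def2-TZVP//B3LYP-D3(BJ)/def2-SVP in the gas phase. With the other standard state, we have a barrier of 25.9 kcal/mol in free energy (low modes after Grimme, 1 M) above the reactant at its lowest located minimum at ωB97M-V/def2-TZVP//B3LYP-D3(BJ)/def2-SVP in the gas phase.

Now return to electronic energy and vary the level of theory. Keeping the structures of the saddle point and of the minima on both sides as B3LYP-D3(BJ)/def2-SVP gave them, the barrier in electronic energy above the reactant at its lowest located minimum in the gas phase is 28.0 kcal/mol at B3LYP-D3(BJ)/def2-SVP, 28.2 kcal/mol at B3LYP-D3(BJ)/6-31G(d), 27.4 kcal/mol at ωB97X-D/6-311+G(d,p), 27.4 kcal/mol at ωB97X-D/def2-SVP and 27.5 kcal/mol at ωB97M-V/def2-TZVP. Taking one comparison at a time, in electronic energy in the gas phase, the change from B3LYP-D3(BJ)/def2-SVP to B3LYP-D3(BJ)/6-31G(d)//B3LYP-D3(BJ)/def2-SVP moves the barrier, counted from the reactant at its lowest located minimum, by 0.2 kcal/mol, which counts as about the same. Next, in electronic energy in the gas phase, the change from B3LYP-D3(BJ)/def2-SVP to ωB97X-D/def2-SVP//B3LYP-D3(BJ)/def2-SVP moves the barrier, counted from the reactant at its lowest located minimum, by 0.6 kcal/mol, which counts as about the same. Then, in electronic energy in the gas phase, the change from B3LYP-D3(BJ)/def2-SVP to ωB97X-D/6-311+G(d,p)//B3LYP-D3(BJ)/def2-SVP moves the barrier, counted from the reactant at its lowest located minimum, by 0.6 kcal/mol, which counts as about the same.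

Continuum models of a solvent come last. Going from the gas phase to a conductor-like polarizable continuum model of toluene at B3LYP-D3(BJ)/def2-SVP, in electronic energy, raises the barrier, counted from the reactant at its lowest located minimum, by 1.6 kcal/mol. Likewise, going from the gas phase to the SMD (solvation model based on density) continuum model of toluene at B3LYP-D3(BJ)/def2-SVP, in electronic energy, raises the barrier, counted from the reactant at its lowest located minimum, by 1.7 kcal/mol. For the second solvent, going from the gas phase to a conductor-like polarizable continuum model of acetonitrile at B3LYP-D3(BJ)/def2-SVP, in electronic energy, raises the barrier, counted from the reactant at its lowest located minimum, by 2.9 kcal/mol. Finally, going from the gas phase to the SMD (solvation model based on density) continuum model of acetonitrile at B3LYP-D3(BJ)/def2-SVP, in electronic energy, raises the barrier, counted from the reactant at its lowest located minimum, by 3.4 kcal/mol.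

So where does the step lead? The path ends with a reaction energy in electronic energy between the minima at the two ends of the path at ωB97M-V/def2-TZVP//B3LYP-D3(BJ)/def2-SVP in the gas phase that comes to -31.0 kcal/mol. The geometry's own level gives a reaction energy in electronic energy between the minima at the two ends of the path at B3LYP-D3(BJ)/def2-SVP in the gas phase that comes to -30.3 kcal/mol. The separate molecules give a reaction energy in electronic energy between the separate, relaxed molecules of the two sides at ωB97M-V/def2-TZVP//B3LYP-D3(BJ)/def2-SVP in the gas phase that comes to -31.0 kcal/mol. The blind forecast of -28.0 kcal/mol for the reaction energy in electronic energy between the separate, relaxed molecules of the two sides at ωB97M-V/def2-TZVP//B3LYP-D3(BJ)/def2-SVP in the gas phase was 3.0 kcal/mol too high.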